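The forecaster reasoned from this drawing alone: `C[Si](C)(C)O[C:5]1=[C:1](C)[CH2:3][O:7][C:6](=O)[CH2:9]1>>C[Si](C)(C)O[C:5]([C:1](C)=[CH2:3])=[CH2:9].O=[C:6]=[O:7]`.

As drawn, from left to right, this step is a retro-hetero-Diels-Alder loss of carbon dioxide from a 3,6-dihydro-2-pyranone to a diene.

I read the drawing for myself before I go on. The reactant holds one six-membered ring. Walking round it, I meet C5, C1, C3, O7, C6 and C9. C5 carries the silyl ether oxygen. C1 carries the methyl group. C6 carries the carbonyl oxygen. C3 and C9 are both methylene carbons, and both become the methylene ends of the diene. Two bonds break as drawn: C3-O7 and C9-C6. C1-C3 rises to a double bond. C9-C5 rises to a double bond. C5-C1 drops to a single bond. O7-C6 rises to a double bond, and C6 leaves with both oxygens as carbon dioxide. That is my reading of the structures, and I commit to it.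

Now the forecaster's line of thought. The forecaster reasoned that two strong sigma bonds would have to break in a single step. It thought that the carbon dioxide and the gain of conjugation would pay back only part of that cost. The forecaster concluded that the cost would show in the barrier. Next came the two breaking bonds. The forecaster judged C3-O7 to be the weaker and more polar bond. It reasoned that donation from the silyl ether oxygen through C5-C1 toward C3 would assist that cleavage. It expected C3-O7 to be further along at the transition state, and it expected C9-C6 to lag at a greater length. The forecaster pictured both bonds stretched and the new pi bonds partly formed. It also pictured the carbon dioxide fragment still bent. It concluded that the transition state would be central, midway between reactant and products.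

I turn to the calculation and take the energy of the two ends. The level is ωB97X-D/def2-TZVP//B3LYP-D3(BJ)/def2-SVP in the gas phase and the energies are given in electronic energy, unless something else is named; a barrier is counted from the reactant at its lowest located minimum. Between the two sides stands a 0.0 kcal/mol reaction energy in electronic energy between the separate, relaxed molecules of the two sides at ωB97X-D/def2-TZVP//B3LYP-D3(BJ)/def2-SVP in the gas phase.

Now the climb between them. The barrier in electronic energy above the reactant at its lowest located minimum in the gas phase, always with the saddle point and the minima on both sides as optimised at B3LYP-D3(BJ)/def2-SVP, comes to 28.8 kcal/mol at B3LYP-D3(BJ)/def2-SVP, 28.3 kcal/mol at B3LYP-D3(BJ)/6-31G(d), 36.7 kcal/mol at M06-2X/def2-TZVP, 32.3 kcal/mol at PBE0-D3(BJ)/def2-TZVP and 33.7 kcal/mol at ωB97X-D/def2-TZVP. The blind forecast of 42.0 kcal/mol for the barrier in electronic energy above the reactant at its lowest located minimum at ωB97X-D/def2-TZVP//B3LYP-D3(BJ)/def2-SVP in the gas phase came out 8.3 kcal/mol too high.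

I move to the geometry. The saddle point carries a single imaginary frequency of 328i cm-1. I start with the carbon-carbon bond that breaks: the optimised structures have C9-C6 at 1.52 Å at the reactant end of the path and C9-C6 at 1.66 Å at the transition state. The forecast of 2.25 Å for C9-C6 came out 0.59 Å too long.

The carbon-oxygen bond comes next, with C3-O7 at 1.44 Å at the reactant end of the path and C3-O7 at 2.22 Å at the transition state. The forecast of 2.05 Å for C3-O7 came out 0.17 Å too short.

How far has each bond come? The bond orders are of Wiberg's kind, in the IAO basis and the charges are IAO charges, at B3LYP-D3(BJ)/def2-SVP. The saddle point has a bond order of 0.75 for C9-C6 at the transition state and a bond order of 0.26 for C3-O7. Around the ring I read a bond order of 1.14 for C9-C5, a bond order of 1.53 for C1-C3 and a bond order of 1.28 for C5-C1. I also note a bond order of 1.48 for O7-C6.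

I put that on a scale from one end of the path to the other. C9-C6 has made 22% of its change in bond order. C3-O7 has made 72% of its change in bond order. On average the two breaking bonds stand at 47% of their change in bond order.

The blind forecast that the transition state would be central holds: the transition state is central.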